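`N#[C:8][C:7](=[O:3])[C:5](N)=[C:2](N)N`

At the saddle point the reacting atoms form a ring of four atoms: C8, C7, C5 and C2. In the reactant `N#[C:8][C:7](=[O:3])[C:5](N)=[C:2](N)N` three of these atoms make a chain. The carbonyl carbon C7 carries the oxygen O3 and the cyano carbon C8, and it is joined to C5, which bears an amino group. C5 is drawn with a double bond to C2, and C2 bears two amino groups. The cyano group is the part that moves. C7-C8 breaks and C2-C8 forms, so the cyano carbon passes from one end of the three-carbon chain to the other, and these two contacts close the ring over C5. The remaining bonds adjust in the same step. C5-C2 drops to a single bond, and C2 ends with four single bonds: to C5, to C8 and to its two amino nitrogens. C7-C5 rises to a double bond, and C7, now with two neighbours, is doubly bonded to both C5 and O3 in the product `N#[C:8][C:2](N)(N)[C:5](N)=[C:7]=[O:3]`. The whole change reads `N#[C:8][C:7](=[O:3])[C:5](N)=[C:2](N)N>>N#[C:8][C:2](N)(N)[C:5](N)=[C:7]=[O:3]`.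

The saddle point and the minima on both sides of it were optimised at B3LYP-D3(BJ)/def2-SVP in the gas phase; every other level enters as a single point on these structures. How high is the climb from the reactant minimum to the four-membered arrangement? By how much does that number move when the level is exchanged, and in which direction?

A convention comes before any energy: unless something else is named, an energy here is an electronic energy at B3LYP-D3(BJ)/def2-SVP in the gas phase, and a barrier is counted from the minimum at the reactant end of the path.

The shifts are taken up ahead of the barriers themselves. The nearest level in name leaves out only the dispersion term, and the calculation gives the following: in electronic energy in the gas phase, the change from B3LYP-D3(BJ)/def2-SVP to B3LYP/def2-SVP//B3LYP-D3(BJ)/def2-SVP moves the barrier, counted from the minimum at the reactant end of the path, by 0.3 kcal/mol, which counts as about the same. A different functional with the triple-zeta basis set is the other change for which the calculation gives a shift: in electronic energy in the gas phase, the change from B3LYP-D3(BJ)/def2-SVP to ωB97M-V/def2-TZVP//B3LYP-D3(BJ)/def2-SVP lowers the barrier, counted from the minimum at the reactant end of the path, by 3.5 kcal/mol.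

The barriers come next, in the same order of levels, with one further level placed between the two already named. According to the calculation, with the saddle point and the minima on both sides kept as optimised at B3LYP-D3(BJ)/def2-SVP, the barrier in electronic energy above the minimum at the reactant end of the path in the gas phase comes to 57.0 kcal/mol at B3LYP-D3(BJ)/def2-SVP, 57.4 kcal/mol at B3LYP/def2-SVP, 56.0 kcal/mol at M06-2X/def2-TZVP and 53.6 kcal/mol at ωB97M-V/def2-TZVP.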